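How high is the barrier for the rearrangement of `C=C(C)OC/C=C/C(=O)C(F)(F)F` through a chair and through a boat transition state, and in what do the two transition states differ?

The structure as drawn holds a chain of six reacting atoms, shown with its labels in `C[C:6](=[CH2:4])[O:7][CH2:9]/[CH:1]=[CH:5]/C(=O)C(F)(F)F`. C4 is a methylene end, joined by a double bond to C6. C6 also carries a methyl group and O7. O7 is bonded to the methylene carbon C9, and C9 is bonded to C1. C1 is joined by a double bond to C5, and C5 carries a hydrogen and the trifluoroacetyl group, in which three fluorine atoms sit on the carbon next to the carbonyl carbon. The double bond between C1 and C5 is drawn trans.

The two ends of the chain, C4 and C5, are the atoms that join. The reaction is `C[C:6](=[CH2:4])[O:7][CH2:9]/[CH:1]=[CH:5]/C(=O)C(F)(F)F>>C[C:6]([CH2:4][C@H:5](C(=O)C(F)(F)F)[CH:1]=[CH2:9])=[O:7]`. C4-C5 forms and O7-C9 breaks. C6-O7 rises to a double bond and C9-C1 rises to a double bond, while C4-C6 drops to a single bond and C1-C5 drops to a single bond. C6 ends as a ketone carbon, and C1 and C9 end as a vinyl group on C5.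

Both paths make and break exactly these bonds. What separates them is the name of the shape: the reacting atoms form a ring of six atoms at the transition state, a chair on one path and a boat on the other, and in both shapes the trifluoroacetyl carbonyl group is s-cis to the C1-C5 double bond. The chair path ends in `[CH2:9]=[CH:1][C@H:5]([CH2:4][C:6](C)=[O:7])C(=O)C(F)(F)F` and the boat path in `[CH2:9]=[CH:1][C@@H:5]([CH2:4][C:6](C)=[O:7])C(=O)C(F)(F)F`, two structures that are mirror images, but the hand drawn is arbitrary, since each path gives both enantiomers.

What should the two shapes do to the barrier? The forecaster reasoned that the chair would stagger the substituents around the ring and keep the trifluoroacetyl group away from the methyl group on C6. The forecaster pictured the boat with the two ends of the array eclipsed. The forecaster reasoned that the boat would bring the methyl group on C6 and the acyl group on C5 closer together. The forecaster thought that the trifluoroacetyl group should lower both barriers alike, since it would act through the same bond in both shapes. The forecaster judged that the chair path would have the lower barrier, and it guessed a figure for the gap between the two.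

What follows is electronic energy at ωB97M-V/def2-TZVP on geometries from B3LYP-D3(BJ)/def2-SVP in the gas phase wherever nothing else is named, with each barrier counted from the reactant at its lowest located minimum. On the order of the two barriers, the blind forecast that the chair path would have the lower barrier holds: the barrier in electronic energy above the reactant at its lowest located minimum at ωB97M-V/def2-TZVP//B3LYP-D3(BJ)/def2-SVP in the gas phase on the boat path, 37.5 kcal/mol, is higher than that on the chair path, 34.3 kcal/mol. The blind forecast of 4.0 kcal/mol for the gap by which the chair path would lie below the other, both barriers taken in electronic energy above the reactant at its lowest located minimum at ωB97M-V/def2-TZVP//B3LYP-D3(BJ)/def2-SVP in the gas phase, came out 0.8 kcal/mol too large, which counts as a hit.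

Stated as one difference between the paths, the barrier in electronic energy above the reactant at its lowest located minimum at ωB97M-V/def2-TZVP//B3LYP-D3(BJ)/def2-SVP in the gas phase of the boat path lies 3.2 kcal/mol above that of the chair path. On these barriers, the chair path is favoured over the boat path, of the paths computed. Beside this stands a second pair of barriers: the barrier in electronic energy above the reactant at its lowest located minimum at B3LYP-D3(BJ)/def2-SVP in the gas phase on the chair path, 27.9 kcal/mol, is lower than that on the boat path, 30.0 kcal/mol. At the product end of each path, the reaction energy in electronic energy between the separate, relaxed molecules of the two sides at ωB97M-V/def2-TZVP//B3LYP-D3(BJ)/def2-SVP in the gas phase on the chair path, -17.3 kcal/mol, and that on the boat path, -17.3 kcal/mol, are about the same.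

How far have the bonds come at the two transition states? The bond orders are of Wiberg's kind, in the IAO basis and the charges are IAO charges, at B3LYP-D3(BJ)/def2-SVP. The calculation finds C4-C5 at 2.37 Å and O7-C9 at 1.94 Å at the chair transition state, and the other path shows C4-C5 at 2.45 Å and O7-C9 at 1.96 Å at the boat transition state. The transition state is central in both paths. Within each path, O7-C9 is further along than C4-C5 at the chair transition state, and O7-C9 is further along than C4-C5 at the boat transition state.

Several further quantities can be laid side by side. The two paths are about the same in the O7-C9 distance, the charge on C4, the charge on O7, the charge on C9 and the charge on C5, all at the transition state. The forming bond is the next quantity to ask about: C4-C5 at the boat transition state, 2.45 Å, is longer than that bond at the chair transition state, 2.37 Å.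

And does the barrier go along with the C4-C5 distance at the transition state?

In this pair the lower barrier in electronic energy above the reactant at its lowest located minimum at ωB97M-V/def2-TZVP//B3LYP-D3(BJ)/def2-SVP in the gas phase goes with the shorter C4-C5 distance at the transition state.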